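For the step `C/[CH:8]=[CH:2]/[CH:1]=[CH:5]/Cl.Clc1cccc(C[CH:4]=[O:6])c1>>C[C@H:8]1[CH:2]=[CH:1][C@@H:5](Cl)[C@H:4](Cc2cccc(Cl)c2)[O:6]1`, how high is the barrier and what is the reaction energy at each level of theory, and how far do these numbers differ from level to level?

Two bonds have to be made, C5-C4 and C8-O6, and none has to be broken outright. C4-O6 drops to a single bond, C5-C1 and C2-C8 each drop to a single bond, and C1-C2 rises to a double bond. On the chain, C8 carries the methyl group and C5 the chlorine atom; in the aldehyde, C4 is the carbonyl carbon, and it carries a methylene group joined to a chlorinated benzene ring. C5-C4 thus ties the chlorine-bearing end of the chain to the carbonyl carbon, and C8-O6 ties the methyl-bearing end to the carbonyl oxygen. The product is a six-membered ring of five carbons and O6. As drawn, from left to right, this step is a hetero-Diels-Alder reaction of a diene with a heterodienophile.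

The saddle point and the minima on both sides were optimised at B3LYP-D3(BJ)/def2-SVP in the gas phase, and that is the geometry's own level. At the saddle point the reacting atoms form a ring of six atoms, and the transition state is exo. Every other level is a single point on those geometries: PBE0-D3(BJ)/def2-SVP, M06-2X/6-31G(d) and ωB97X-D/def2-TZVP. Which way does each of them shift the barrier, and by how much? How high is the barrier at each level? Unless the sentence names something else, read every energy as electronic energy at B3LYP-D3(BJ)/def2-SVP in the gas phase and every barrier as measured from the separated molecules.

Begin with the level that keeps the basis set of the geometry's own level and changes the functional. Set against B3LYP-D3(BJ)/def2-SVP, PBE0-D3(BJ)/def2-SVP//B3LYP-D3(BJ)/def2-SVP lowers the barrier, counted from the separated molecules, by 1.3 kcal/mol; both barriers are in electronic energy in the gas phase. Next stands a level with another functional and another basis set. Set against B3LYP-D3(BJ)/def2-SVP, M06-2X/6-31G(d)//B3LYP-D3(BJ)/def2-SVP raises the barrier, counted from the separated molecules, by 3.8 kcal/mol; both barriers are in electronic energy in the gas phase. The last level also brings another functional and another basis set. Set against B3LYP-D3(BJ)/def2-SVP, ωB97X-D/def2-TZVP//B3LYP-D3(BJ)/def2-SVP raises the barrier, counted from the separated molecules, by 9.7 kcal/mol; both barriers are in electronic energy in the gas phase.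

Now the barriers themselves, in the same order of levels, starting from the geometry's own. The calculation gives a 12.9 kcal/mol barrier in electronic energy above the separated molecules at B3LYP-D3(BJ)/def2-SVP in the gas phase. Next comes an 11.6 kcal/mol barrier in electronic energy above the separated molecules at PBE0-D3(BJ)/def2-SVP//B3LYP-D3(BJ)/def2-SVP in the gas phase. The single point after it yields a 16.7 kcal/mol barrier in electronic energy above the separated molecules at M06-2X/6-31G(d)//B3LYP-D3(BJ)/def2-SVP in the gas phase. The last single point yields a 22.6 kcal/mol barrier in electronic energy above the separated molecules at ωB97X-D/def2-TZVP//B3LYP-D3(BJ)/def2-SVP in the gas phase.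

Now the reaction energies, again in that order. The step has a reaction energy that comes to -30.0 kcal/mol in electronic energy between the separate, relaxed molecules of the two sides at B3LYP-D3(BJ)/def2-SVP in the gas phase. Next comes a reaction energy that comes to -37.4 kcal/mol in electronic energy between the separate, relaxed molecules of the two sides at PBE0-D3(BJ)/def2-SVP//B3LYP-D3(BJ)/def2-SVP in the gas phase. The single point after it yields a reaction energy that comes to -35.8 kcal/mol in electronic energy between the separate, relaxed molecules of the two sides at M06-2X/6-31G(d)//B3LYP-D3(BJ)/def2-SVP in the gas phase. The last single point yields a reaction energy that comes to -27.4 kcal/mol in electronic energy between the separate, relaxed molecules of the two sides at ωB97X-D/def2-TZVP//B3LYP-D3(BJ)/def2-SVP in the gas phase.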